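I start from the drawing. `[RhH:4]<-1(<-[P:3](C2CCCCC2)(C2CCCCC2)C2CCCCC2)(<-[C-]#[O+])(<-[CH2:1]=[CH:5]1CNc1nc(c(s1)C(c1ccc(cc1)C)=O)N)<-[C-]#[O+]>>[Rh:4](<-[P:3](C1CCCCC1)(C1CCCCC1)C1CCCCC1)(<-[C-]#[O+])([C@@H:5](CNc1nc(c(s1)C(=O)c1ccc(C)cc1)N)[CH3:1])<-[C-]#[O+]` I begin at the methyl on the far benzene ring. Opposite it, the ring carries a ketone carbon. That carbon leads into the thiazole, whose next ring carbon bears an amino group. From the thiazole carbon between nitrogen and sulfur I step to a secondary amine nitrogen, then a methylene, then C5. C5 is the inner alkene carbon and C1 is its terminal methylene. Both lean on Rh4 side-on. H4 sits directly on Rh4. In the starting complex Rh4 bears tricyclohexylphosphine and two carbon monoxide ligands. In kind, the step is an insertion of an alkene into a rhodium-hydrogen bond that gives the branched alkyl. In the drawing C1-H4 forms while Rh4-H4 and Rh4-C1 break. A neural network potential named OrbMol v2 provided both energies and geometries. The alkene starts turned across the bond from Rh4 to H4 and must line up on the way. This is a single step of the cycle, from a complex taken as formed.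

The forecaster saw a note on the starting form, the drawing and the kind of step, and no number. It pictured a packed five-coordinate hydride with the alkene lying in the plane where the metal feeds it best, the carbonyls pulling electrons away to loosen the hydride and the phosphine filling the space around the metal. It reasoned that the alkene had to turn into line with the metal-hydrogen bond before any transfer, paying part of the barrier and giving up some of that feeding, which pointed to a tight saddle point with the metal, the hydrogen and both alkene carbons in one ring. It judged that the branched path set the side chain beside the large phosphine and pushed the barrier a little above the linear path, though the secondary carbon could carry some developing charge, and it settled on a middling climb. It pictured the product as a four-coordinate alkyl held by a weak contact with a nearby hydrogen or the side chain. It weighed the new carbon-hydrogen and metal-carbon bonds against the open site and the crowded secondary alkyl, which left the step only mildly downhill, and it foresaw a metal-hydrogen bond stretched only a little and a forming carbon-hydrogen distance still long at the saddle point.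

Now I walk the calculated path. I follow H4 first. C1-H4 is 1.61 Å at the top of the barrier and 1.09 Å in the final form. For C1-H4 in the transition state the forecast stood at 1.70 Å, 0.09 Å too long. Then I look at its old partner. Rh4-H4 runs from 1.56 Å in the starting form to 1.62 Å at the top of the barrier. For Rh4-H4 at the saddle point the forecast stood at 1.63 Å, 0.01 Å too long. I check the rest of the ring. Rh4-C1 reads 2.24 Å at the top of the barrier. Rh4-C5 is 2.12 Å at the top of the barrier. At the top of the barrier C5-C1 reads 1.43 Å; it is 1.39 Å in the starting form and 1.53 Å in the final form. I read the angles next. At the top of the barrier the angle C5-Rh4-H4 comes to 75°. The angle Rh4-H4-C1 is 88° at the top of the barrier. OrbMol v2 imitates ωB97M-V/def2-TZVPD, and a small network trained at that level on like steps corrected its electronic energies. Now I take the energies. Barriers count from the starting form, as gas-phase electronic energy. I get a 16.4 kcal/mol barrier. The barrier comes from a single initial conformer. The guess for the barrier, 13.0 kcal/mol, turned out 3.4 kcal/mol too low. The step ends 4.2 kcal/mol below its start. The guess for end minus start, -3.0 kcal/mol, turned out 1.2 kcal/mol too high. I also note a return barrier of 20.6 kcal/mol. I keep two limits in mind. Zero-point energy is missing from the electronic energies, while a hydrogen moves in this step. Forms with the ligands rearranged were not computed.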